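`O=c1o[cH:2][cH:8][cH:7][cH:9]1.COB(OC)[CH:5]=[CH2:1]`

The bonds to be made are C9-C5 and C2-C1, and the reaction that makes them is `O=c1o[cH:2][cH:8][cH:7][cH:9]1.COB(OC)[CH:5]=[CH2:1]>>COB(OC)[C@H:5]1[C@@H:9]2C(=O)O[C@@H:2]([CH:8]=[CH:7]2)[CH2:1]1`.

The step drawn here, read from left to right, is a Diels-Alder reaction of a 2-pyrone with an alkene.

What are the two molecules on the left? `O=c1[cH:9][cH:7][cH:8][cH:2]o1` is the pyrone, a ring of carbon atoms closed through an oxygen atom, with a carbonyl group at the carbon between the ring oxygen and C9. From the ring oxygen the other ring atoms run C2, C8, C7, C9, and each of these four carbons bears one hydrogen. `[CH2:1]=[CH:5]B(OC)OC` is the alkene, with C5 and C1 joined by the double bond.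

What sits at the reacting atoms? C2 bears the ring oxygen, and C9 bears the carbonyl carbon. C5 bears a boron atom with two methoxy groups, and C1 is a methylene end.

What stands on the right? `COB(OC)[C@@H:5]1[CH2:1][C@@H:2]2[CH:8]=[CH:7][C@H:9]1C(=O)O2` is a bridged lactone with C9 and C2 as bridgeheads. Three bridges of two atoms each link them: the carbonyl carbon with the ring oxygen, C7 with C8, and C5 with C1.

Which bonds are gone? No bond is drawn as breaking. With the pyrone drawn in alternating bonds, C9-C7 and C8-C2 each drop to a single bond, C7-C8 rises to a double bond, and C5-C1 drops to a single bond.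

A reaction energy is the difference between the separate, relaxed molecules of the two sides; the energies are electronic, in the gas phase; both levels are run on one set of geometries, from B3LYP-D3(BJ)/def2-SVP.

This step's reaction energy is -16.0 kcal/mol at B3LYP/def2-SVP and -25.4 kcal/mol at B3LYP-D3(BJ)/def2-SVP, a shift of -9.4 kcal/mol.

Within the class, over 317 counted steps, the shift has its median at -10.4 kcal/mol; -12.2 kcal/mol to -8.8 kcal/mol holds eight of ten; among those counted, this step lies inside that span.

With a further step of this class in hand, take 10.4 kcal/mol off the value at B3LYP/def2-SVP, and the result estimates that step's reaction energy at B3LYP-D3(BJ)/def2-SVP; 1.8 kcal/mol is the margin, that span's farthest reach from its median; what the margin covers is the shift's spread among the counted steps, not the error of either level.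

On this step: -16.0 kcal/mol less 10.4 kcal/mol gives -26.4 kcal/mol, where B3LYP-D3(BJ)/def2-SVP gives -25.4 kcal/mol, 1.0 kcal/mol away, inside the margin.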